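Two bonds have to be made in `[N-:8]=[N+:7]=[O:6].CC(C)(C)O/[CH:5]=[CH:1]/C>>CC(C)(C)O[C@@H:5]1[O:6][N:7]=[N:8][C@H:1]1C`: O6-C5 and N8-C1. O6-N7 drops to a single bond, and C5-C1 drops to a single bond as well. N8-N7 is drawn double on both sides. No bond is drawn as cut outright. Check each partner against that list. In `[N-:8]=[N+:7]=[O:6]` the chain runs from N8 through N7 to O6, with the formal positive charge on N7 and the formal negative charge on N8. In `CC(C)(C)O/[CH:5]=[CH:1]/C` the double bond joins C5, which carries the tert-butoxy group through an oxygen, to C1, which carries the methyl group. The new bonds tie both ends of that chain to the two alkene carbons: N8 to C1, O6 to C5. In `CC(C)(C)O[C@@H:5]1[O:6][N:7]=[N:8][C@H:1]1C` this closes a ring of five atoms, C5, O6, N7, N8 and C1, with the tert-butoxy group still on C5 and the methyl group still on C1.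

The step drawn here, read from left to right, is a 1,3-dipolar cycloaddition of nitrous oxide to an alkene. A drawing of the two ends shows where the bonds go; how the path runs has to be asked point by point. First the terms. What follows is electronic energy at B3LYP-D3(BJ)/def2-SVP in the gas phase, with each barrier counted from the complex of the two partners, wherever nothing else is named. Bond orders are Wiberg bond orders in the IAO basis.

Take the atom pairs O6 with C5 and N8 with C1: where does the transition state lie? The transition state lies at 37% of the stretch of the path in which the bonds change. At 37% of the stretch of the path in which the bonds change, the electronic energy at B3LYP-D3(BJ)/def2-SVP in the gas phase is 24.7 kcal/mol above the complex of the two partners, with O6-C5 at 2.26 Å (bond order 0.23), N8-C1 at 1.99 Å (0.44). How high is that saddle point, counted in the calculation? The climb comes out as a barrier that comes to 24.7 kcal/mol in electronic energy above the complex of the two partners at B3LYP-D3(BJ)/def2-SVP in the gas phase. Beside it stands a barrier that comes to 29.3 kcal/mol in electronic energy above the complex of the two partners at ωB97M-V/def2-TZVP//B3LYP-D3(BJ)/def2-SVP in the gas phase. Is that transition state early or late? Early or late is judged here by the bond orders: on average the two forming bonds have come 35% of their way at the transition state (early under 40%, late over 60%), which makes it early; the place on the way, in per cent of the stretch, is a second measure. Which of the two new bonds has come further there? N8-C1 is further along than O6-C5 at the transition state. And do O6-C5 and N8-C1 change together or one after the other? Along the path O6-C5 lags behind N8-C1. By what point has each of them made half of its change? N8-C1 has made half of its change by 40% of the stretch of the path in which the bonds change, and O6-C5 has made half of its change by 64% of that stretch. The path has a single stage.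

Look again at O6-C5 and N8-C1. At 97% of the stretch of the path in which the bonds change, the electronic energy at B3LYP-D3(BJ)/def2-SVP in the gas phase is 2.9 kcal/mol below the complex of the two partners, with O6-C5 at 1.57 Å (bond order 0.80), N8-C1 at 1.49 Å (0.96). The path goes on beyond the point at 97% of that stretch: the energy there is still 4.5 kcal/mol above the minimum at the product end of the path. The whole step has a reaction energy of -7.4 kcal/mol in electronic energy between the minima at the two ends of the path at B3LYP-D3(BJ)/def2-SVP in the gas phase. B3LYP-D3(BJ)/def2-SVP puts this step's reaction energy too high: on the same geometries ωB97M-V/def2-TZVP gives -14.5 kcal/mol.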